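In `C[Si](C)(C)C[N:8]=[N+:2]=[N-:7].C[CH:4]=[CH2:6]>>C[Si](C)(C)C[N:8]1[N:2]=[N:7][C@@H:4](C)[CH2:6]1`, the azide end N8 carries a methylene group, and that methylene group bears a trimethylsilyl group. N2 stands in the middle of the azide chain, and N7 is its terminal atom, with no substituent. On the alkene, C4 carries a methyl group and C6 is the unsubstituted methylene end. The drawing pairs N8 with C6 and N7 with C4: N8-C6 and N7-C4 are the two bonds that form. C6-C4 drops to a single bond, and N8-N2 drops to a single bond. The product holds N8, N2, N7, C4 and C6 in a five-membered ring, with the methyl group on C4 and the trimethylsilylmethyl group on N8 as its substituents. The step drawn here, read from left to right, is a 1,3-dipolar cycloaddition of an azide to an alkene.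

The saddle point and the minima on both sides were optimised at B3LYP-D3(BJ)/def2-SVP, and at the saddle point the reacting atoms form a ring of five atoms. Every other level named below is a single point on those geometries. Three questions stand open. How high is this saddle point above the separated molecules? How far does that number differ from one level to the next? And what energy separates the two sides of the step? The setting, unless another is named: electronic energy, B3LYP-D3(BJ)/def2-SVP, the gas phase, with a barrier measured from the separated molecules.

The shifts come ahead of the barriers themselves, and they start from the level of the geometry. With the basis set as the one difference, from B3LYP-D3(BJ)/def2-SVP to B3LYP-D3(BJ)/6-31G(d)//B3LYP-D3(BJ)/def2-SVP the barrier, counted from the separated molecules, falls by 1.2 kcal/mol; both barriers are in electronic energy in the gas phase. The next two levels form a pair with one functional and two basis sets. For the first of them, from B3LYP-D3(BJ)/def2-SVP to M06-2X/6-311+G(d,p)//B3LYP-D3(BJ)/def2-SVP the barrier, counted from the separated molecules, rises by 5.0 kcal/mol; both barriers are in electronic energy in the gas phase. For the second, from B3LYP-D3(BJ)/def2-SVP to M06-2X/6-31G(d)//B3LYP-D3(BJ)/def2-SVP the barrier, counted from the separated molecules, rises by 3.1 kcal/mol; both barriers are in electronic energy in the gas phase. The last pair again shares one functional across two basis sets. For its first member, from B3LYP-D3(BJ)/def2-SVP to ωB97X-D/def2-SVP//B3LYP-D3(BJ)/def2-SVP the barrier, counted from the separated molecules, rises by 4.0 kcal/mol; both barriers are in electronic energy in the gas phase. For its second member, from B3LYP-D3(BJ)/def2-SVP to ωB97X-D/def2-TZVP//B3LYP-D3(BJ)/def2-SVP the barrier, counted from the separated molecules, rises by 7.7 kcal/mol; both barriers are in electronic energy in the gas phase.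

The barriers themselves now stand in the same order of levels. The starting point is a 13.8 kcal/mol barrier in electronic energy above the separated molecules at B3LYP-D3(BJ)/def2-SVP in the gas phase. The single point with the other basis set gives a 12.6 kcal/mol barrier in electronic energy above the separated molecules at B3LYP-D3(BJ)/6-31G(d)//B3LYP-D3(BJ)/def2-SVP in the gas phase. The second pair opens with an 18.8 kcal/mol barrier in electronic energy above the separated molecules at M06-2X/6-311+G(d,p)//B3LYP-D3(BJ)/def2-SVP in the gas phase. Its other member gives a 16.9 kcal/mol barrier in electronic energy above the separated molecules at M06-2X/6-31G(d)//B3LYP-D3(BJ)/def2-SVP in the gas phase. The last pair opens with a 17.8 kcal/mol barrier in electronic energy above the separated molecules at ωB97X-D/def2-SVP//B3LYP-D3(BJ)/def2-SVP in the gas phase. Its other member gives a 21.5 kcal/mol barrier in electronic energy above the separated molecules at ωB97X-D/def2-TZVP//B3LYP-D3(BJ)/def2-SVP in the gas phase.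

The two sides of the step remain, taken through the levels in the same order. For the level of the geometry, the calculation arrives at a reaction energy of -30.5 kcal/mol in electronic energy between the separate, relaxed molecules of the two sides at B3LYP-D3(BJ)/def2-SVP in the gas phase. The next single point gives a reaction energy of -32.2 kcal/mol in electronic energy between the separate, relaxed molecules of the two sides at B3LYP-D3(BJ)/6-31G(d)//B3LYP-D3(BJ)/def2-SVP in the gas phase. The second pair opens with a reaction energy of -33.8 kcal/mol in electronic energy between the separate, relaxed molecules of the two sides at M06-2X/6-311+G(d,p)//B3LYP-D3(BJ)/def2-SVP in the gas phase. Its other member gives a reaction energy of -38.0 kcal/mol in electronic energy between the separate, relaxed molecules of the two sides at M06-2X/6-31G(d)//B3LYP-D3(BJ)/def2-SVP in the gas phase. The last pair opens with a reaction energy of -37.3 kcal/mol in electronic energy between the separate, relaxed molecules of the two sides at ωB97X-D/def2-SVP//B3LYP-D3(BJ)/def2-SVP in the gas phase. Its other member gives a reaction energy of -31.0 kcal/mol in electronic energy between the separate, relaxed molecules of the two sides at ωB97X-D/def2-TZVP//B3LYP-D3(BJ)/def2-SVP in the gas phase.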